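What the forecaster could see were the structures, the bonds that change, the level and the medium; what it could not see was any number of the calculation. The reaction as drawn is `C(CC[CH2:7][Br:6])[N:2]1[C@H](C[C@H]([C@@H]([C@H]1c1ccccc1)C)O)CC(=O)OC>>[C@H]1([C@@H](C)[C@@H](C[C@H](CC(OC)=O)[N+:2]12CCC[CH2:7]2)O)c1ccccc1.[Br-:6]`. What happens here is a displacement of bromide by an amine of the same chain, which closes a ring. The reactant holds a six-membered ring with one nitrogen in it, and on that nitrogen sits a chain of four carbons that ends in bromine. The product holds a second, five-membered ring on the same nitrogen, which now bears a positive formal charge, and beside it stands a bromide anion. N2-C7 forms and C7-Br6 breaks.

The forecaster reasoned that charge would separate in the gas phase as a cation and an anion appeared. It expected the only help to come from the attraction between the cationic centre and the departing bromide and perhaps from weak contacts of bromide with nearby hydrogens. It expected this to raise the barrier. The forecaster argued that the ring closure should cost only the freezing of a few chain rotors, and that bromide should be a good leaving group. The forecaster thought the phenyl-bearing and ester-bearing carbons beside the nitrogen would make quaternisation harder. It expected the chain to need an unfavourable shape of the ring to reach the nitrogen lone pair. The forecaster concluded with a single figure for the barrier.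

For the lengths, the forecaster reasoned that bromide would have to move far from C7 in the gas phase before the ion pair gained enough stabilisation. It expected C7-Br6 to be stretched well beyond its normal length. It expected the forming N2-C7 bond to be fairly short but longer than the final bond.

Both energies and geometries stem from OrbMol v2, which is a neural network potential. Throughout, the scale is gas-phase free energy (low modes after Grimme, at 298 K and 1 atm), from the minimum at the start of the path. The calculation arrives at a barrier of 27.2 kcal/mol. The blind forecast of 24.0 kcal/mol for the barrier lay 3.2 kcal/mol too low. Between the two sides of the step stands a reaction energy of 0.4 kcal/mol, from one end of the path to the other, the products lying together as an ion pair. A single initial conformer underlies the barrier.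

On how far each bond has changed, the bond orders are Wiberg's, by GFN2-xTB. The computed structure has an N2-C7 bond order of 0.33 at the transition state and a C7-Br6 bond order of 0.54.

Now the lengths, with the breaking bond taken up here. The reactant shows C7-Br6 measuring 1.95 Å at the reactant end. The calculation then has C7-Br6 measuring 2.52 Å at the saddle. The guess of 2.60 Å for C7-Br6 lay 0.08 Å too long. The forming bond has N2-C7 at 1.52 Å at the product end, set beside N2-C7 of length 2.03 Å at the saddle. The guess of 2.03 Å for N2-C7 came out right to the printed digit. The potential aims to copy ωB97M-V with def2-TZVPD. The uphill reaction energy belongs to the gas phase. A polar solvent stabilises the ammonium and bromide ions, and there such a ring closure runs downhill.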